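Two bonds have to be made in `Cl[C:7]#[N+:9][N-:3]c1ccccc1.c1coc([C:4]#[CH:1])n1>>Cl[c:7]1[n:9][n:3](-c2ccccc2)[c:4](-c2ncco2)[cH:1]1`: C7-C1 and N3-C4. C7 carries the chlorine and N3 the phenyl ring; C1 and C4 are the two carbons of the triple bond, C1 with its hydrogen and C4 with the oxazol-2-yl group. No atom leaves either molecule, and the new bonds close a ring of five atoms.

The second reaction keeps `ClC#[N+][N-]c1ccccc1` and replaces the alkyne `[CH:1]#[C:4]c1ncco1` by `[CH:1]#[C:4]c1c(F)c(F)c(F)c(F)c1F`. The pentafluorophenyl group now stands where the oxazol-2-yl group stood, on C4. That position is no remote one: C4 is itself one end of a new bond. Two things have to be known, then. Does the exchange move the barrier at all, and in which direction? And what does it do to each new bond at the transition state?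

Any number needs its terms: what follows is electronic energy at ωB97M-V/def2-TZVP on geometries from B3LYP-D3(BJ)/def2-SVP in the gas phase wherever nothing else is named, with each barrier counted from the separated molecules. How high is the barrier in each member? In the calculation, from the pentafluorophenyl member to the oxazol-2-yl member the barrier in electronic energy above the separated molecules at ωB97M-V/def2-TZVP//B3LYP-D3(BJ)/def2-SVP in the gas phase goes up by 1.5 kcal/mol, from 1.2 kcal/mol to 2.7 kcal/mol. What does the method used for the geometries give for the pair? The barrier in electronic energy above the separated molecules at B3LYP-D3(BJ)/def2-SVP in the gas phase for the pentafluorophenyl member, -5.5 kcal/mol, is lower than that for the oxazol-2-yl member, -1.6 kcal/mol.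

Now the saddle points, where the reacting atoms form a ring of five atoms in both members. The varied group stands on C4. The bond to inspect next is N3-C4. How long is it at each transition state? In the optimised structures, N3-C4 at the transition state of the oxazol-2-yl member, 2.67 Å, is shorter than that bond at the transition state of the pentafluorophenyl member, 2.85 Å. Then C7-C1, whose carbon C1 is the neighbour of C4. How long is that one? C7-C1 at the transition state of the oxazol-2-yl member, 2.34 Å, is longer than that bond at the transition state of the pentafluorophenyl member, 2.27 Å.

A distance is one gauge of a bond; a second gauge is wanted. Bond orders are Wiberg bond orders in the IAO basis, at B3LYP-D3(BJ)/def2-SVP. How much of their change in bond order have the two forming bonds made at the saddle point? The mean share of their change in bond order that the two forming bonds have made at the transition state of the pentafluorophenyl member, 12%, and that at the transition state of the oxazol-2-yl member, 11%, are about the same. Where does that place the saddle point on the path? The transition state is early in both members. Do the two bonds change evenly? The synchronicity at the transition state of the oxazol-2-yl member, 0.70, is larger than that at the transition state of the pentafluorophenyl member, 0.59.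

The step ends in the chlorinated five-membered ring, and the two products differ in the group on C4 alone. What energy lies between the two sides? The reaction energy in electronic energy between the separate, relaxed molecules of the two sides at ωB97M-V/def2-TZVP//B3LYP-D3(BJ)/def2-SVP in the gas phase for the pentafluorophenyl member, -116.6 kcal/mol, and that for the oxazol-2-yl member, -117.4 kcal/mol, are about the same.

Which distance at the transition state goes with the barrier in this pair?

In this pair the lower barrier in electronic energy above the separated molecules at ωB97M-V/def2-TZVP//B3LYP-D3(BJ)/def2-SVP in the gas phase goes with the longer N3-C4 distance at the transition state.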